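The one bond that has to be made in `C/[C:1](=[N:8]\C1CC1)[N-:2][N+:4]#[C:7]c1cccnc1>>C[c:1]1[n:8](C2CC2)[c:7](-c2cccnc2)[n:4][n:2]1` is C7-N8, and no bond breaks. As drawn, from left to right, this step is a ring closure of an N-imidoyl nitrile imine to a 4H-1,2,4-triazole. In the reactant an open chain runs through C7, N4, N2, C1 and N8. C7 carries the pyridine ring and is triple-bonded to N4, which bears a formal positive charge. N2 bears a formal negative charge. C1 carries the methyl group and is double-bonded to N8, which carries the cyclopropyl group. The new bond joins the two ends of this chain, so the product holds a five-membered ring and no formal charges. With the ring written in localised bonds, C1-N8 drops to a single bond and N2-C1 rises to a double bond, while C7-N4, triple in the reactant, is double in the product.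

The saddle point of this step and the minima on both sides were optimised at B3LYP-D3(BJ)/def2-SVP; M06-2X/def2-TZVP and ωB97X-D/def2-SVP are single points on those geometries. How high is the barrier at each of these levels? What reaction energy belongs to each? And how far do the two single-point levels stand from the geometry's own level?

Here the level is B3LYP-D3(BJ)/def2-SVP in the gas phase, energies are told in electronic energy and a barrier is measured from the reactant at its lowest located minimum, save where something else is named. On the optimised structures the calculation arrives at a 4.8 kcal/mol barrier above the reactant at its lowest located minimum, in electronic energy at B3LYP-D3(BJ)/def2-SVP in the gas phase. The first single point on the same structures yields a 6.8 kcal/mol barrier above the reactant at its lowest located minimum, in electronic energy at M06-2X/def2-TZVP//B3LYP-D3(BJ)/def2-SVP in the gas phase. The second single point yields a 5.0 kcal/mol barrier above the reactant at its lowest located minimum, in electronic energy at ωB97X-D/def2-SVP//B3LYP-D3(BJ)/def2-SVP in the gas phase.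

Now the two ends of the path. The optimised minima give a reaction energy of -53.9 kcal/mol between the reactant and the product, each at its lowest located minimum, in electronic energy at B3LYP-D3(BJ)/def2-SVP in the gas phase. The first single point gives a reaction energy of -59.2 kcal/mol between the reactant and the product, each at its lowest located minimum, in electronic energy at M06-2X/def2-TZVP//B3LYP-D3(BJ)/def2-SVP in the gas phase. The second gives a reaction energy of -63.0 kcal/mol between the reactant and the product, each at its lowest located minimum, in electronic energy at ωB97X-D/def2-SVP//B3LYP-D3(BJ)/def2-SVP in the gas phase.

Back at the saddle point, the shifts can now be taken one level at a time. Set against B3LYP-D3(BJ)/def2-SVP, M06-2X/def2-TZVP//B3LYP-D3(BJ)/def2-SVP raises the barrier, counted from the reactant at its lowest located minimum, by 2.0 kcal/mol; both barriers are in electronic energy in the gas phase. The other single point comes next: set against B3LYP-D3(BJ)/def2-SVP, ωB97X-D/def2-SVP//B3LYP-D3(BJ)/def2-SVP moves the barrier, counted from the reactant at its lowest located minimum, by 0.2 kcal/mol: the two values count as about the same; both barriers are in electronic energy in the gas phase.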